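`CC[C@@H:6](CC#N)[C:8](=O)[CH:1]=[N+:2]=[N-:7]`

Around the carbonyl carbon C8 stand three neighbours: the carbonyl oxygen, the diazo carbon C1 and the tertiary carbon C6. Written with labels, the reaction is `CC[C@@H:6](CC#N)[C:8](=O)[CH:1]=[N+:2]=[N-:7]>>CC[C@@H:6](CC#N)[CH:1]=[C:8]=O.[N:2]#[N:7]`. As drawn, from left to right, this step is a Wolff rearrangement.

What is the starting molecule? It is one open-chain diazo ketone, `CC[C@@H:6](CC#N)[C:8](=O)[CH:1]=[N+:2]=[N-:7]`. C1 bears one hydrogen and is joined to C8 by a single bond and to N2 by a double bond. N2 carries the formal positive charge and N7 the formal negative charge, and a double bond joins these two nitrogens. C8 bears no hydrogen, and its double bond to oxygen stands on both sides of the arrow.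

What sits on C6? One hydrogen, an ethyl group, a cyanomethyl group and C8. These are four different groups, and C6 is a stereocentre as drawn. One methylene carbon separates the cyano group from C6. Neither the ethyl group nor the cyanomethyl group carries a labelled atom.

Which bonds break? Two of them. C6-C8 breaks, and C1-N2 breaks. N2 and N7 end up as dinitrogen, a molecule of their own, and N2-N7 rises to a triple bond.

Which bond forms? One: C6-C1 forms, in the same step. C8-C1 rises to a double bond.

What is new in the organic product? The molecule `CC[C@H:6]([CH:1]=[C:8]=O)CC#N` is a ketene: C1 now bears its hydrogen and C6, and C8 bears double bonds to C1 and to the oxygen and nothing else.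

Counted from the reactant at its lowest located minimum; in this class one molecule passes through the saddle point; all at B3LYP-D3(BJ)/def2-SVP in the gas phase, the geometries and harmonic frequencies too. Vibrations keep half a quantum each even at absolute zero: the zero-point energy; its change on the way to the saddle point goes into the barrier. In electronic energy 48.3 kcal/mol, with zero-point energy 44.4 kcal/mol: this reaction's correction comes to -3.9 kcal/mol.

Over 104 counted reactions of the class: a median of -3.6 kcal/mol, -3.9 kcal/mol to -3.3 kcal/mol for four in five. Taking 3.6 kcal/mol off the electronic barrier of each of these reactions gave the one with zero-point energy to within 0.3 kcal/mol in at least four cases in five: the margin to keep. Here: 44.7 kcal/mol with the median correction, 44.4 kcal/mol by the calculation: 0.3 kcal/mol apart, inside the margin. On the same geometries the more reliable ωB97M-V/def2-TZVP gives this step an electronic barrier of 38.6 kcal/mol.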